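`[CH2:3]=[CH:4][CH:6]=[CH2:8].C[C:1]([N+](=O)[O-])=[CH2:9]`

Notes to self: one ring closure, four dienophiles. On the dienophile side, C1 carries a methyl group and the group that varies, while C9 at the other end of the double bond is a bare methylene. On the diene side nothing varies. The diene `[CH2:3]=[CH:4][CH:6]=[CH2:8]` has C3 and C8 as its two methylene ends, with C4 and C6 between them, each holding one hydrogen. So the group that differs sits directly on a reacting carbon, and always on the same one.

Written out for the nitro member, the whole change is `[CH2:3]=[CH:4][CH:6]=[CH2:8].C[C:1]([N+](=O)[O-])=[CH2:9]>>C[C@:1]1([N+](=O)[O-])[CH2:8][CH:6]=[CH:4][CH2:3][CH2:9]1`. The labels on the reacting atoms are the same in all four members, so one description will do. Two bonds form, C3-C9 and C8-C1, and the reacting atoms make a ring of six atoms at the transition state. C3-C4 drops to a single bond, C6-C8 drops to a single bond, C9-C1 drops to a single bond, and C4-C6 rises to a double bond. In the product, C1 is a ring carbon that still carries its methyl and its group, and C4-C6 is the one double bond in the ring.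

Now the members. The nitro member has the dienophile `[CH2:9]=[C:1](C)[N+](=O)[O-]`, where a formally positive nitrogen sits on C1 with two oxygens on it, one of them formally negative. The acetyl member has the dienophile `[CH2:9]=[C:1](C)C(C)=O` and the formyl member has the dienophile `[CH2:9]=[C:1](C)C=O`. In both of these a carbonyl carbon sits on C1, bearing a methyl in the acetyl group and a hydrogen in the formyl group. The methylsulfonyl member has the dienophile `[CH2:9]=[C:1](C)S(C)(=O)=O`, with a sulfur on C1 that carries two oxygens and a methyl. Sorted by the atom attached to C1, that makes three kinds: carbon for the acetyl and formyl pair, nitrogen for the nitro member, sulfur for the methylsulfonyl member.

What would one expect from the drawings alone? The forecaster reasoned that the barrier would depend on how strongly the group on C1 would lower the empty orbital of the dienophile. It reasoned that the nitro group would be the strongest activator of the four. The forecaster expected that this small conjugated group would pull electron density out of the double bond very effectively. The forecaster judged that the nitro member would therefore have the lowest barrier. The formyl group should come next, as a conjugated carbonyl with only a hydrogen on it. The forecaster expected that the acetyl barrier would sit above the formyl barrier. Its extra methyl should raise the orbital energy somewhat and should get in the way beside the methyl on C1. The forecaster reasoned that the methylsulfonyl group would withdraw inductively but would conjugate less with the double bond. It reasoned that this group would polarise the alkene less and would put a tetrahedral centre beside C1. The forecaster judged that the methylsulfonyl member would have the highest barrier of the four.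

Time for the energies. Unless something else is named, an energy here is an electronic energy at ωB97M-V/def2-TZVP on geometries from B3LYP-D3(BJ)/def2-SVP in the gas phase, and a barrier is counted from the separated molecules. The blind forecast that the barriers would rise in the order the nitro member, the formyl member, the acetyl member and the methylsulfonyl member does not hold: in rising order of the barrier in electronic energy above the separated molecules at ωB97M-V/def2-TZVP//B3LYP-D3(BJ)/def2-SVP in the gas phase: the methylsulfonyl member, 17.6 kcal/mol, and the nitro member, 17.8 kcal/mol, about the same; the acetyl member, 19.5 kcal/mol, and the formyl member, 20.2 kcal/mol, about the same. The four barriers span a range of 2.6 kcal/mol between the lowest and the highest value of the barrier in electronic energy above the separated molecules at ωB97M-V/def2-TZVP//B3LYP-D3(BJ)/def2-SVP in the gas phase in the series.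

Does the reaction energy go along with the barrier here? In rising order of the reaction energy in electronic energy between the separate, relaxed molecules of the two sides at ωB97M-V/def2-TZVP//B3LYP-D3(BJ)/def2-SVP in the gas phase: the nitro member, -49.7 kcal/mol, and the methylsulfonyl member, -48.9 kcal/mol, about the same; the acetyl member, -44.3 kcal/mol; the formyl member, -43.1 kcal/mol. Among the four members, in every pair that differs in both, the lower barrier in electronic energy above the separated molecules at ωB97M-V/def2-TZVP//B3LYP-D3(BJ)/def2-SVP in the gas phase goes with the lower reaction energy between the separate, relaxed molecules of the two sides.

Next stop: C1 at the transition state. Charges are IAO charges and bond orders are Wiberg bond orders in the IAO basis, at B3LYP-D3(BJ)/def2-SVP. In rising order of the charge on C1 at the transition state: the methylsulfonyl member, -0.23 e; the acetyl member, -0.04 e, and the formyl member, -0.03 e, about the same; the nitro member, 0.04 e. Among the four members, in two of the four pairs that differ in both, the lower barrier in electronic energy above the separated molecules at ωB97M-V/def2-TZVP//B3LYP-D3(BJ)/def2-SVP in the gas phase goes with the more negative charge on C1 at the transition state, in the other two with the more positive: the two do not go one way together. At C9, the other dienophile carbon, the methylsulfonyl member carries -0.27 e on C9 at the transition state of the methylsulfonyl member and the nitro member carries -0.25 e on C9 at the transition state of the nitro member. The carbonyl pair have -0.24 e on C9 at the transition state of the formyl member and -0.24 e on C9 at the transition state of the acetyl member.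

Looking at the saddle points themselves, the transition state is early in all four members. Does the C8-C1 distance at the transition state go along with the barrier? In rising order of the length of C8-C1 at the transition state: the methylsulfonyl member, 2.41 Å; the nitro member, 2.49 Å; the acetyl member, 2.55 Å; the formyl member, 2.62 Å. Among the four members, in every pair that differs in both, the lower barrier in electronic energy above the separated molecules at ωB97M-V/def2-TZVP//B3LYP-D3(BJ)/def2-SVP in the gas phase goes with the shorter C8-C1 distance at the transition state. Now the other new bond, C3-C9. The optimised structures have C3-C9 measuring 2.05 Å at the transition state of the formyl member and C3-C9 measuring 2.07 Å at the transition state of the acetyl member. The remaining two have C3-C9 measuring 2.10 Å at the transition state of the nitro member and C3-C9 measuring 2.17 Å at the transition state of the methylsulfonyl member. Bond by bond, C3-C9 is further along than C8-C1 at the transition state of the formyl member, and C3-C9 is further along than C8-C1 at the transition state of the acetyl member. For the nitro group on C1, the same comparison comes to this: at the transition state of the nitro member, C8-C1 is less advanced than C3-C9.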